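`[N-:8]=[N+:5]=[O:1].COC(=O)[CH:3]=[C:2](C)C`

Student: If the methoxycarbonyl group on C3 is swapped for an acetoxymethyl group, what happens to the barrier for adding `[N-]=[N+]=O` across the double bond?

Tutor: Start with the drawing, and read the groups off the two alkene carbons. Here is the first reaction: `[N-:8]=[N+:5]=[O:1].COC(=O)[CH:3]=[C:2](C)C>>COC(=O)[C@H:3]1[O:1][N:5]=[N:8][C:2]1(C)C`. C3 carries one hydrogen and the methoxycarbonyl group, whose carbonyl carbon is bonded straight to C3. C2 carries two methyl groups. Two bonds form: O1-C3 and N8-C2. A five-membered ring closes, and both C3-C2 and O1-N5 drop to single bonds.

Now the second alkene: `CC(=O)OC[CH:3]=[C:2](C)C`. C2 and its two methyl groups are unchanged, and the partner is the same molecule. The one change sits on C3, an atom that gets a new bond. There the acetoxymethyl group puts a methylene on C3, and that methylene carries the oxygen of the ester group. The ester carbonyl therefore stands further from the reacting atoms than in the first alkene.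

What could one say before any calculation? From these structures the forecaster reasoned that the barrier would depend on how readily the alkene gives electron density to the dipole. The forecaster expected the acetoxymethyl alkene to behave like a plain alkene with no conjugation to break. The methoxycarbonyl group on C3 would pull density out of the double bond, and bonding O1 to C3 would destroy that conjugation. The forecaster concluded that the acetoxymethyl member would have the lower barrier, and it guessed a figure for the gap.

Unless something else is named, barriers are counted from the separated molecules and given in electronic energy, in the gas phase, at ωB97M-V/def2-TZVP//B3LYP-D3(BJ)/def2-SVP. On the order of the two members, the blind forecast that the acetoxymethyl member would have the lower barrier holds: the barrier in electronic energy above the separated molecules at ωB97M-V/def2-TZVP//B3LYP-D3(BJ)/def2-SVP in the gas phase for the methoxycarbonyl member, 32.1 kcal/mol, is higher than that for the acetoxymethyl member, 30.2 kcal/mol. The blind forecast of 3.0 kcal/mol for the gap by which the acetoxymethyl member would lie below the other, both barriers taken in electronic energy above the separated molecules at ωB97M-V/def2-TZVP//B3LYP-D3(BJ)/def2-SVP in the gas phase, came out 1.1 kcal/mol too large, which counts as a hit. As one difference between the two members, the barrier in electronic energy above the separated molecules at ωB97M-V/def2-TZVP//B3LYP-D3(BJ)/def2-SVP in the gas phase of the acetoxymethyl member lies 1.9 kcal/mol below that of the methoxycarbonyl member.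

Next, look at each transition state, where the reacting atoms form a ring of five atoms. In the methoxycarbonyl member the arrangement is s-cis: the carbonyl oxygen lies on the same side of its bond to C3 as the double bond C3-C2. The bond orders are of Wiberg's kind, in the IAO basis, at B3LYP-D3(BJ)/def2-SVP.

The changed group stands on C3. The bond to ask about next is O1-C3. The two members are about the same in the mean share of their change in bond order that the two forming bonds have made, the share of its change in bond order that O1-C3 has made and the synchronicity, all at the transition state. The other forming bond, N8-C2, stands at the carbon with the two methyl groups. For that bond, N8-C2 has made 50% of its change in bond order at the transition state of the methoxycarbonyl member, and N8-C2 has made 45% of its change in bond order at the transition state of the acetoxymethyl member. The transition state is central in both members.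

Then comes the end of the step, the closed ring, which for the second member is `CC(=O)OC[C@@H]1ON=NC1(C)C`. Between the two sides of each reaction, the reaction energy in electronic energy between the separate, relaxed molecules of the two sides at ωB97M-V/def2-TZVP//B3LYP-D3(BJ)/def2-SVP in the gas phase for the acetoxymethyl member, -13.2 kcal/mol, is lower than that for the methoxycarbonyl member, -8.8 kcal/mol.

Finally, for you to set beside the figures you have seen, the barrier in electronic energy above the separated molecules at B3LYP-D3(BJ)/def2-SVP in the gas phase for the acetoxymethyl member, 24.6 kcal/mol, is lower than that for the methoxycarbonyl member, 27.3 kcal/mol.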